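`COC(=O)[C:2](Cl)=[CH2:9].FC(F)(F)[C:5](=[O:10])[O:3][OH:7]`

Three bonds have to be made, C9-O7, C2-O7 and H7-O10, and two have to be broken, O7-H7 and O7-O3. The whole change reads `COC(=O)[C:2](Cl)=[CH2:9].FC(F)(F)[C:5](=[O:10])[O:3][OH:7]>>COC(=O)[C@@:2]1(Cl)[CH2:9][O:7]1.FC(F)(F)[C:5]([OH:10])=[O:3]`. In the alkene `COC(=O)[C:2](Cl)=[CH2:9]`, C2 bears the chlorine atom and the methyl ester group, and C9 is the methylene end. In the peracid `FC(F)(F)[C:5](=[O:10])[O:3][OH:7]`, the chain runs from the carbonyl carbon C5 through O3 to O7, and O7 carries H7; O10 is the carbonyl oxygen on C5, and the trifluoromethyl group is the other substituent of C5. O7 is the atom that is handed over. It ends in the three-membered ring of `COC(=O)[C@@:2]1(Cl)[CH2:9][O:7]1`, bonded to C2 and to C9, and C9-C2 drops to a single bond. H7 ends on O10 in the acid `FC(F)(F)[C:5]([OH:10])=[O:3]`. There the two oxygen atoms of the carboxyl group have exchanged their roles: O3-C5 rises to a double bond, C5-O10 drops to a single bond.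

The saddle point of this step has the ester carbonyl group s-cis to the reacting C9-C2 double bond. It and the minima on both sides were optimised at B3LYP-D3(BJ)/def2-SVP in the gas phase; each of the other levels is a single point on those geometries. How high is the barrier, and by how much does the number differ when another level evaluates the same structures?

For what comes next, energies are given in electronic energy at B3LYP-D3(BJ)/def2-SVP in the gas phase, unless something else is named, and a barrier is counted from the separated molecules. The shifts are taken one level at a time, starting from the geometry's own level. In the calculation, going from B3LYP-D3(BJ)/def2-SVP to B3LYP/6-31G(d)//B3LYP-D3(BJ)/def2-SVP, in electronic energy in the gas phase, raises the barrier, counted from the separated molecules, by 2.5 kcal/mol. For the next level, going from B3LYP-D3(BJ)/def2-SVP to PBE0-D3(BJ)/def2-SVP//B3LYP-D3(BJ)/def2-SVP, in electronic energy in the gas phase, raises the barrier, counted from the separated molecules, by 3.6 kcal/mol. Then, going from B3LYP-D3(BJ)/def2-SVP to M06-2X/6-311+G(d,p)//B3LYP-D3(BJ)/def2-SVP, in electronic energy in the gas phase, raises the barrier, counted from the separated molecules, by 12.9 kcal/mol. Finally, going from B3LYP-D3(BJ)/def2-SVP to ωB97X-D/def2-SVP//B3LYP-D3(BJ)/def2-SVP, in electronic energy in the gas phase, raises the barrier, counted from the separated molecules, by 10.9 kcal/mol.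

Now the barriers themselves, in the same order of levels. The geometry's own level yields a barrier in electronic energy above the separated molecules at B3LYP-D3(BJ)/def2-SVP in the gas phase that comes to 11.0 kcal/mol. The first single point returns a barrier in electronic energy above the separated molecules at B3LYP/6-31G(d)//B3LYP-D3(BJ)/def2-SVP in the gas phase that comes to 13.5 kcal/mol. The second has a barrier in electronic energy above the separated molecules at PBE0-D3(BJ)/def2-SVP//B3LYP-D3(BJ)/def2-SVP in the gas phase that comes to 14.6 kcal/mol. The third comes with a barrier in electronic energy above the separated molecules at M06-2X/6-311+G(d,p)//B3LYP-D3(BJ)/def2-SVP in the gas phase that comes to 23.9 kcal/mol. The fourth delivers a barrier in electronic energy above the separated molecules at ωB97X-D/def2-SVP//B3LYP-D3(BJ)/def2-SVP in the gas phase that comes to 21.9 kcal/mol.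

What does the step release between its two sides? The optimisation level finds a reaction energy in electronic energy between the separate, relaxed molecules of the two sides at B3LYP-D3(BJ)/def2-SVP in the gas phase that comes to -47.9 kcal/mol. Next stands a reaction energy in electronic energy between the separate, relaxed molecules of the two sides at B3LYP/6-31G(d)//B3LYP-D3(BJ)/def2-SVP in the gas phase that comes to -46.0 kcal/mol. After it comes a reaction energy in electronic energy between the separate, relaxed molecules of the two sides at PBE0-D3(BJ)/def2-SVP//B3LYP-D3(BJ)/def2-SVP in the gas phase that comes to -53.3 kcal/mol. The following single point has a reaction energy in electronic energy between the separate, relaxed molecules of the two sides at M06-2X/6-311+G(d,p)//B3LYP-D3(BJ)/def2-SVP in the gas phase that comes to -55.3 kcal/mol. The remaining one shows a reaction energy in electronic energy between the separate, relaxed molecules of the two sides at ωB97X-D/def2-SVP//B3LYP-D3(BJ)/def2-SVP in the gas phase that comes to -53.7 kcal/mol.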